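The bonds that change in `COC(=O)[C:9](/[CH:3]=[CH:6]/C1CCC1)=[N+:2]=[N-:8]>>COC(=O)[C:9]1=[CH:3][C@@H:6](C2CCC2)[N:8]=[N:2]1` are C6-N8, C3-C9, C6-C3 and N2-N8. The step drawn here, read from left to right, is a 1,5-electrocyclisation of a vinyldiazo compound to a 3H-pyrazole. No atom enters or leaves, so the reactant and the product are isomers. In the reactant the reacting atoms stand in a chain, N8, N2, C9, C3, C6, with N8 and C6 as its two ends. C9 is the diazo carbon. It carries N2, and N2 carries the terminal nitrogen N8; as drawn, N2 bears a positive and N8 a negative formal charge. C9 also carries the methyl ester group, bonded through the carbonyl carbon of that group, and it has no hydrogen. C3 is joined to C9 by a single bond and to C6 by a double bond, and it bears one hydrogen and no other group. C6 bears one hydrogen and the cyclobutyl group. The double bond between C3 and C6 is drawn trans, with C9 and the cyclobutyl group on opposite sides of it.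

C6-N8 forms between the two ends of the chain, and it is the one new bond of the step. C3-C9 rises to a double bond. C6-C3 drops to a single bond. N2-N8 is drawn as a double bond in both structures, so the drawing shows no change in it.

The product has a five-membered ring of three carbons and two nitrogens. Around that ring the atoms run C9, C3, C6, N8, N2. The product bears no formal charges. The methyl ester group stays on C9, which now has a double bond to C3 and a single bond to N2. The cyclobutyl group stays on C6, which now has four different neighbours: its hydrogen, the cyclobutyl group, C3 and N8. The product is drawn with one defined configuration at C6. The four-membered ring of the cyclobutyl group is drawn the same on both sides of the arrow.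

At B3LYP-D3(BJ)/def2-SVP in the gas phase: electronic energies, counted from the minimum at the reactant end of the path; a bond's progress is the share made of its change in Wiberg bond order between the path's two ends. 28.3 kcal/mol is the barrier, +0.2 kcal/mol the reaction energy. The saddle point in numbers: C6-N8 2.16 Å (bond order 0.45). The forming bond has come 42% of its way at the saddle point; the 58 steps of its class computed alike show a median of 41%, eight of ten between 38% and 43%: this step lies at the upper edge of that span, within a point of its end. These steps split at their median reaction energy, -2.4 kcal/mol: the half with the lower reaction energies has its saddle points at a median of 40%, the other half at 42%: in this class the bonds have come less far at the saddle points of the steps with the lower reaction energies; this step is of the half with the higher reaction energies. From class to class: of the 87 classes computed alike, the third whose median reaction energies are the most downhill (-107.9 kcal/mol to -31.5 kcal/mol) has its classes' saddle points at a median of 27%, the middle third 39%, the third at the uphill end (-9.5 kcal/mol to +39.7 kcal/mol) 51%; this step's class, at -2.4 kcal/mol, is of the last third; for related steps textbooks know this direction, the more downhill the earlier the saddle point, as the Hammond postulate. A next step of this step's class has 3 points to allow for around the class's median: eight of ten or more of its steps keep within that; less far the lower that next step's reaction energy. With the geometries unchanged, a better level, ωB97M-V/def2-TZVP, gives this step a reaction energy of -7.4 kcal/mol. In electronic energy the path therefore ends below its start, not above. At ωB97M-V/def2-TZVP the median reaction energy for this step's class would be about -9 kcal/mol in place of -2.4 kcal/mol.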